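`C[C:2](N)=[CH2:5].CC[NH:1][OH:7]`

Two bonds form and one breaks. N1-C2 forms. H7-C5 forms. O7-H7 breaks. C2-C5 drops to a single bond. That is my list, and I hold on to it.

Now I read the partners. One is `[CH2:5]=[C:2](C)N`: C2 and C5 share the double bond, C5 is a bare methylene end, and C2 carries a methyl group and an amino group. The other is `CC[NH:1][OH:7]`: N1 carries an ethyl group and a hydrogen of its own, O7 sits on N1, and H7 sits on O7. H7 has to travel from O7 to C5, and N1 has to attach to C2. The drawn product is `CC[N@H+:1]([O-:7])[C:2](C)([CH3:5])N`, with a formal positive charge on N1 and a formal negative charge on O7.

Now the one change. The ethyl group on N1 gives way to an amino group, and the second partner becomes `N[NH:1][OH:7]`. The drawn product becomes `C[C:2]([CH3:5])(N)[N@@H+:1](N)[O-:7]`. The varied group stands directly on N1, an atom that gains a bond in this step. Everything else in the two reactions stays identical.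

My questions are plain. What happens to the barrier? What charge sits on N1 at each transition state? How do the bonds to H7 stand? Where does each step end?

I take the barrier now, and I fix the convention for it: the level is ωB97M-V/def2-TZVP//B3LYP-D3(BJ)/def2-SVP in the gas phase and the energies are given in electronic energy, unless something else is named; a barrier is counted from the complex of the two partners. The calculation settles the comparison: going from the amino member to the ethyl member raises the barrier in electronic energy above the complex of the two partners at ωB97M-V/def2-TZVP//B3LYP-D3(BJ)/def2-SVP in the gas phase by 1.4 kcal/mol, from 26.5 kcal/mol to 27.9 kcal/mol.

I go on to the transition states, with one more convention: charges are IAO charges and bond orders are Wiberg bond orders in the IAO basis, at B3LYP-D3(BJ)/def2-SVP. The varied group stands on N1. The bond to ask about now is the forming N1-C2. The calculation offers the charge at its nitrogen end: the charge on N1 at the transition state of the amino member, -0.02 e, is more positive than that at the transition state of the ethyl member, -0.09 e.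

Next I take the hydrogen transfer. How do the two bonds to H7 stand against each other in each member? In the optimised structures, O7-H7 and H7-C5 are about equally far along at the transition state of the ethyl member. I turn to the amino member: at the transition state of the amino member, O7-H7 and C5-H7 are about equally far along.

How far has each step come as a whole? For the ethyl member, the three forming and breaking bonds have made 52% of their change in bond order on average at the transition state of the ethyl member. For the amino member, the three forming and breaking bonds have made 47% of their change in bond order on average at the transition state of the amino member. On position along the path, the transition state is central in both members. I check the remaining atoms as well: the two members are about the same in the charge on C2, the charge on C5, the charge on H7, the charge on O7 and the synchronicity, all at the transition state.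

Where does each step end? The reaction energy in electronic energy between the minima at the two ends of the path at ωB97M-V/def2-TZVP//B3LYP-D3(BJ)/def2-SVP in the gas phase for the ethyl member, 2.9 kcal/mol, is higher than that for the amino member, -1.1 kcal/mol.

One more pair of barriers closes my comparison. The ethyl member has a 20.8 kcal/mol barrier in electronic energy above the complex of the two partners at B3LYP-D3(BJ)/def2-SVP in the gas phase for the ethyl member. The amino member has a 19.8 kcal/mol barrier in electronic energy above the complex of the two partners at B3LYP-D3(BJ)/def2-SVP in the gas phase for the amino member.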